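`C[C:2](=[O:9])[CH-:3][N+:8]#[C:1]C(F)(F)F`

As drawn, a trifluoromethyl group sits on C1, and C2 is a carbonyl carbon bearing a methyl group, with O9 as its oxygen: `C[C:2](=[O:9])[CH-:3][N+:8]#[C:1]C(F)(F)F>>C[c:2]1[o:9][c:1](C(F)(F)F)[n:8][cH:3]1`. As drawn, from left to right, this step is a ring closure of a C-acyl nitrile ylide to an oxazole. The reactant is an open chain that runs from O9 through C2, C3 and N8 to C1, so O9 and C1 are its two ends. It bears two formal charges, a minus on C3, which carries one hydrogen, and a plus on N8. O9 is drawn with a double bond to C2, and N8 with a triple bond to C1. The product is a neutral five-membered ring containing one oxygen and one nitrogen, written with alternating single and double bonds. The new bond is C1-O9, which joins the two ends of the chain and closes the ring. No bond between labelled atoms is lost outright; the other changes are changes of drawn bond order. C2-O9 drops to a single bond, and O9 becomes the ring oxygen. C3-C2 rises to a double bond. C1-N8 is drawn triple in the reactant and double in the product. The minus on C3 and the plus on N8 have no counterpart on the product side. Geometries, harmonic frequencies and energies are all computed at B3LYP-D3(BJ)/def2-SVP in the gas phase; each reaction energy is the difference between the reactant and the product, each at its lowest located minimum: what the product side has, less what the reactant side has; throughout this class one molecule becomes another; 298.15 K, every species an ideal gas at 1 atm; the entropy term means minus the temperature times the entropy of the product side less that of the reactant side, so lost entropy shows as a plus. This step has an electronic reaction energy of -42.5 kcal/mol; in free energy it stands at -39.0 kcal/mol: a correction of +3.5 kcal/mol. +2.0 kcal/mol is the entropy term by itself: with the count of molecules unchanged, translation carries over and rotation nearly so; zero-point energy and thermal enthalpy make up the other +1.5 kcal/mol of the correction. Whatever the class, over 17,607 computed steps in which one molecule becomes another, the largest with 26 non-hydrogen atoms, the corrections have their median at +0.1 kcal/mol; -1.6 kcal/mol to +3.1 kcal/mol holds four in five; a step of an unknown class can go by the rule by the count of molecules: its electronic reaction energy alone, with a margin of 3.0 kcal/mol. Narrowed to this class (54 counted steps) the median correction is +4.0 kcal/mol and four in five fall between +2.9 kcal/mol and +4.7 kcal/mol; the step told here stands inside that range. On a further step of the class the estimate of the reaction energy in free energy is its electronic reaction energy plus 4.0 kcal/mol, with a margin of 1.1 kcal/mol (how far that range reaches from its median: at least four in five of the counted steps stay within that margin); it is the correction's spread that the margin measures: how accurate the reaction energy is at this level is another matter. Worked on this step, the rule by the count of molecules keeps -42.5 kcal/mol; the calculation has -39.0 kcal/mol; the two lie 3.5 kcal/mol apart, outside the count's margin of 3.0 kcal/mol. The class's rule yields -42.5 kcal/mol plus 4.0 kcal/mol, that is -38.5 kcal/mol, and leaves 0.5 kcal/mol to the computed -39.0 kcal/mol: inside the class's margin of 1.1 kcal/mol; of the two the class's rule lands nearer. This step's electronic reaction energy is better taken from ωB97M-V/def2-TZVP, which on the same geometries gives -49.8 kcal/mol.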